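What barrier and what transition state belong to the step `CC/[N:3]=[CH:5]/[C:6]1=[C:1]([CH3:2])CCCC1>>CC[NH:3]/[CH:5]=[C:6]1/CCCC[C:1]1=[CH2:2]`?

On seeing the two structures, the forecaster pictured C2, C1, C6, C5, N3 and H2 as one closed cyclic array, with an unbroken pi system running from C1-C6 into C5-N3.

As drawn, from left to right, this step is a [1,5] sigmatropic shift of hydrogen from a methyl group, cis to the imine carbon and facing the lone pair of nitrogen, to the nitrogen of a 1-azadiene, giving a dienamine.

The drawing can be read atom by atom. In the reactant, C1 carries the methyl carbon C2 and is double-bonded to C6. C6 is joined to C5, C5 is double-bonded to N3, and N3 bears the ethyl group and no hydrogen. The carbon ring of the reactant has six members. At the hydrogen, H2-C2 breaks and H2-N3 forms. C2-C1 rises to a double bond, and C6-C5 rises to a double bond. C1-C6 drops to a single bond, and C5-N3 drops to a single bond. Nothing changes at the ethyl group.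

The forecaster reasoned that the main cost of this step should lie in the strong H2-C2 bond, because that bond would have to be largely broken with H2 bridging C2 and N3 along a nearly linear path. It argued that nitrogen at one end should lower the barrier somewhat, since its lone pair and the polar imine bond would make the transfer partly proton-like. The ethyl group on N3 was thought to help mildly as a donor. The forecaster judged that the ring should hold C1, C6 and C5 in the needed arrangement, so that little should be paid in conformation. The forecaster expected reactant and product to lie close in energy, so that the hydrogen should stand roughly midway at the transition state. The forecaster concluded with one figure for the barrier, one length for H2-C2, one for H2-N3 and a central transition state.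

The barrier is the first thing to settle. For the energies, the level is ωB97M-V/def2-TZVP//B3LYP-D3(BJ)/def2-SVP in the gas phase, the energies are given in free energy (harmonic, 1 M) and a barrier is counted from the reactant at its lowest located minimum, unless something else is named. On the geometries optimised at B3LYP-D3(BJ)/def2-SVP, the saddle point's and those of the minima on both sides, the barrier in free energy (harmonic, 1 M) above the reactant at its lowest located minimum in the gas phase comes to 24.7 kcal/mol at B3LYP-D3(BJ)/def2-SVP, 28.3 kcal/mol at B3LYP-D3(BJ)/6-31G(d), 30.4 kcal/mol at M06-2X/6-31G(d), 28.7 kcal/mol at M06-2X/def2-TZVP and 29.1 kcal/mol at ωB97M-V/def2-TZVP. The blind forecast of 32.0 kcal/mol for the barrier in free energy (harmonic, 1 M) above the reactant at its lowest located minimum at ωB97M-V/def2-TZVP//B3LYP-D3(BJ)/def2-SVP in the gas phase lies 2.9 kcal/mol over the calculated value.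

The next question is what a surrounding medium does to this barrier. The barrier, counted from the reactant at its lowest located minimum, moves by 0.2 kcal/mol on the way from the gas phase into the SMD (solvation model based on density) continuum model of acetonitrile, at B3LYP-D3(BJ)/def2-SVP, in electronic energy: the two values count as about the same. The barrier, counted from the reactant at its lowest located minimum, moves by 0.2 kcal/mol on the way from the gas phase into the SMD (solvation model based on density) continuum model of toluene, at B3LYP-D3(BJ)/def2-SVP, in electronic energy: the two values count as about the same.

Now the geometry, starting from the bond that breaks. The optimised reactant has H2-C2 measuring 1.10 Å at the reactant end of the path. The saddle point shows H2-C2 measuring 1.40 Å at the transition state. The forecast of 1.40 Å for H2-C2 is exactly the calculated value and counts as a hit.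

The nitrogen end of the transfer comes next. The product carries H2-N3 measuring 1.02 Å at the product end of the path. Between the two ends of the path, the optimised structure has H2-N3 measuring 1.31 Å at the transition state. On this distance, the forecast of 1.30 Å for H2-N3 is 0.01 Å shorter than the calculated value and counts as a hit.

The motion across the saddle point belongs to a single imaginary frequency of 1788i cm-1. Of the stretching of the two forming and breaking bonds in the imaginary mode, H2-N3 makes up 52%; of the stretching of the two forming and breaking bonds in the imaginary mode, H2-C2 makes up 48%.

How far have the bonds come at the transition state? For this question, by bond order is meant the Wiberg bond order in the IAO basis, by charge the IAO charge, at B3LYP-D3(BJ)/def2-SVP. The two bonds to the migrating hydrogen appear as H2-N3 with a bond order of 0.45 at the transition state and H2-C2 with a bond order of 0.44. In the chain of heavy atoms the calculation has C2-C1 with a bond order of 1.33 and C6-C5 with a bond order of 1.33. Beside them stand C1-C6 with a bond order of 1.42 and C5-N3 with a bond order of 1.52. H2-N3 has made 50% of its change in bond order, and H2-C2 has made 54% of its change in bond order. At the transition state, H2-C2 and H2-N3 are about equally far along. Along the path the bonds change in one stage. The two forming and breaking bonds have made 52% of their change in bond order on average at the transition state. On the position of the saddle point along the path, the blind forecast that the transition state would be central holds: the saddle point is central.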